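Let us put the two reactants side by side on the board: `N[C:8](=O)[CH:5]=[C:4]=[O:2]` and `C[C:8](=O)[CH:5]=[C:4]=[O:2]`. In each we have a ketene unit, C5, C4 and O2 in a row, and a carbonyl carbon, C8, attached to C5. C8 carries its own carbonyl oxygen and one further group, and that group is all that we change: amino in one member, methyl in the other. The varied group therefore sits directly on an atom that takes part in the reaction. The amino case written out is `N[C:8](=O)[CH:5]=[C:4]=[O:2]>>N[C:8](=O)[O:2][C:4]#[CH:5]`. C8-C5 breaks and C8-O2 forms, and what we end with is an ethynyl ester of the acyl group. The reacting atoms C8, C5, C4 and O2 make a ring of four atoms at the transition state.

What would one say from the drawings alone? The forecaster pictured the step as an attack of the ketene oxygen on the carbonyl carbon. It reasoned that the lone pair of the amino group would feed into the carbonyl group and leave the carbon a poorer target for the incoming oxygen. The forecaster thought that the same donation would steady the starting material, so that there would be something extra to give up on the way to the top. The methyl group was expected to do little of either. The forecaster expected the methyl member to have the lower barrier, with a moderate gap between the two.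

Before any energy goes on the board, our convention: unless something else is named, an energy here is an electronic energy at ωB97M-V/def2-TZVP on geometries from B3LYP-D3(BJ)/def2-SVP in the gas phase, and a barrier is counted from the minimum at the reactant end of the path. As to which member comes out below, the blind forecast that the methyl member would have the lower barrier holds: the barrier in electronic energy above the minimum at the reactant end of the path at ωB97M-V/def2-TZVP//B3LYP-D3(BJ)/def2-SVP in the gas phase for the amino member, 85.1 kcal/mol, is higher than that for the methyl member, 73.1 kcal/mol. Written as one difference, the barrier in electronic energy above the minimum at the reactant end of the path at ωB97M-V/def2-TZVP//B3LYP-D3(BJ)/def2-SVP in the gas phase of the amino member lies 12.0 kcal/mol above that of the methyl member. On the size of that gap, the blind forecast of 4.0 kcal/mol for the gap by which the methyl member would lie below the other, both barriers taken in electronic energy above the minimum at the reactant end of the path at ωB97M-V/def2-TZVP//B3LYP-D3(BJ)/def2-SVP in the gas phase, came out 8.0 kcal/mol too small.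

Now we look at where the step ends. In the calculation, the reaction energy in electronic energy between the minima at the two ends of the path at ωB97M-V/def2-TZVP//B3LYP-D3(BJ)/def2-SVP in the gas phase for the methyl member, 36.1 kcal/mol, and that for the amino member, 36.8 kcal/mol, are about the same.

Then the two transition states. A word on our yardstick: the bond orders are of Wiberg's kind, in the IAO basis, at B3LYP-D3(BJ)/def2-SVP. The group stands on C8, and both bonds that are made or lost involve C8. We begin with how the two bonds compare within each member: at the transition state of the amino member, C8-O2 is less advanced than C8-C5, and at the transition state of the methyl member, C8-C5 is further along than C8-O2. On the position along the path, the transition state is central in both members. Setting the members against each other, we find that the two members are about the same in the C8-O2 distance, the mean share of their change in bond order that the two forming and breaking bonds have made and the synchronicity, all at the transition state. That leaves the bond that is given up, and for it the optimised structures say that C8-C5 at the transition state of the amino member, 2.52 Å, is longer than that bond at the transition state of the methyl member, 2.44 Å. Which C8-C5 distance goes with which barrier in this pair?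

In this pair the lower barrier in electronic energy above the minimum at the reactant end of the path at ωB97M-V/def2-TZVP//B3LYP-D3(BJ)/def2-SVP in the gas phase goes with the shorter C8-C5 distance at the transition state.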